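A: Here is the reaction as drawn: `c1c(OC)ccc(OCCC)c1[C:3](/[CH:9]=[CH:8]/c1ccc(C)s1)=O.C(C[S-:1])(=O)OC>>c1(OC)ccc(c(c1)/[C:3](=[CH:9]/[C@H:8](c1sc(cc1)C)[S:1]CC(OC)=O)[O-])OCCC`. On the left stand the substrate and the thioglycolate thiolate, with the formal negative charge on S1.

B: What is bonded to what?

A: In the substrate, C3 carries the carbonyl oxygen and the dialkoxy aryl ring, C9 and C8 share the double bond, and C8 bears the methylthiophene ring. In the product, the new bond C8-S1 forms, C9-C8 and the carbonyl bond at C3 fall to single bonds, and C3-C9 turns into a double bond. The formal negative charge now stands on the oxygen at C3.

The drawing shows a conjugate addition of a thiolate to an unsaturated carbonyl compound.

B: What did the forecast make of this? The forecaster saw the structures, the changing bonds, the method and the questions, and no number.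

A: The forecaster reasoned that the thiolate should attack readily in the gas phase, but that its ester group would make it a less eager nucleophile. The forecaster thought the two partners should be bound to each other, and that part of this binding would be given up at the transition state.

B: And the acceptor?

A: The forecaster judged that the methylthiophene ring would donate into the double bond and make C8 less electrophilic. It reasoned that addition would destroy that conjugation. The forecaster expected the alkoxy groups on the aryl ring to make the ketone a weaker acceptor. The forecaster concluded that all of this should show in the barrier.

B: And the forming bond?

A: The forecaster reasoned that large sulfur with its long bonds should leave C8-S1 stretched at the transition state.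

B: Now the energies.

A: The source of energies and geometries is OrbMol v2, which is a neural network potential. The potential was trained to match ωB97M-V with def2-TZVPD. Energies and geometries both carry a correction from a small network trained on related steps at the potential's target DFT level. Barriers are counted from the partners' complex, as gas-phase electronic energy.

B: How high does the barrier lie?

A: The computation gives a barrier that comes to 1.6 kcal/mol. The blind forecast of 9.0 kcal/mol for the barrier lies 7.4 kcal/mol over the calculated value. Just one starting arrangement and conformer of the partners was followed.

B: And the energy of the product side?

A: Here we have a -7.0 kcal/mol reaction energy from the first minimum to the last.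

B: What about the bonds themselves?

A: GFN2-xTB gave charges and Wiberg bond orders. The optimised saddle point shows a C8-S1 bond order of 0.25 at the saddle, a C9-C8 bond order of 1.53 and a C3-C9 bond order of 1.19. The thioglycolate thiolate has given up electron density at the saddle point, and the substrate has taken up electron density at the transition state.

B: What are the lengths of C8-S1?

A: Computed, they are C8-S1 at 1.89 Å at the product end of the path and C8-S1 at 2.62 Å in the transition structure. The guess of 2.40 Å for C8-S1 is 0.22 Å shorter than the calculated value. In one direction, forward or back, the barrier is near the method's error. The saddle point lies below the separated partners.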